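`O=c1o[cH:8][cH:1][cH:5][c:2]1C(F)(F)F.CS[C:6]#[CH:9]`

Take the bonds C2-C9 and C8-C6, the two that have to be made here, and look for them as you read the reaction from left to right: `O=c1o[cH:8][cH:1][cH:5][c:2]1C(F)(F)F.CS[C:6]#[CH:9]>>CS[C:6]1=[CH:9][C@:2]2(C(F)(F)F)C(=O)O[C@H:8]1[CH:1]=[CH:5]2`. As drawn, from left to right, this step is a Diels-Alder reaction of a 2-pyrone with an alkyne.

And what has to be broken? Four bonds change their order, and that is all the breaking there is as drawn. C1-C8 drops to a single bond. C2-C5 drops to a single bond. C5-C1 rises to a double bond. C9-C6, a triple bond in the alkyne, stands as a double bond in the product.

What are you looking at in each partner? The pyrone is a six-membered ring with one oxygen in it and a carbonyl group beside that oxygen. Walk round the ring from the oxygen: you meet C8, then C1, then C5, then C2, then the carbonyl carbon, which closes the ring. C8, C1 and C5 each carry a hydrogen, and C2 carries the trifluoromethyl group. The four carbons C8, C1, C5 and C2 are the diene, with C1-C8 and C2-C5 as its double bonds and C5-C1 as the single bond between them. In the alkyne, C6 carries the methylthio group through its sulfur, and C9 carries a hydrogen.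

So what stands at the reacting atoms? C2-C9 forms between the carbon with the trifluoromethyl group, which has the carbonyl carbon as a neighbour, and the hydrogen-bearing end of the alkyne. C8-C6 forms between the carbon beside the ring oxygen, which carries a hydrogen, and the alkyne carbon with the sulfur on it.

Now read the product. C2 and C8 are its bridgeheads, and three bridges join them: C5 and C1, linked by a double bond; C9 and C6, linked by a double bond with the methylthio group on C6; and the ester group, its carbonyl carbon on C2 and its oxygen on C8. C2 has four carbons as neighbours: the trifluoromethyl carbon, the carbonyl carbon, C5 and C9. C8 has the oxygen, C1, C6 and a hydrogen.

A bond's progress is the share made of its change in Wiberg bond order from end to end of the path; the energies, electronic, in the gas phase, at B3LYP-D3(BJ)/def2-SVP, count from the complex of the two partners. 22.9 kcal/mol up to the saddle point, -33.2 kcal/mol from end to end of the path. The saddle point in numbers: C2-C9 2.24 Å (bond order 0.32) and C8-C6 2.22 Å (bond order 0.33). The 157 steps of its class, computed alike, have a median of 33% for how far the two forming bonds have come at the saddle point, and eight of ten lie between 31% and 35%; here it is 33% on the mean: this step lies inside that span. Of these steps the half with a reaction energy of -31.9 kcal/mol or under has its saddle points at a median of 32%, the other half at 34%: in this class the bonds have come less far at the saddle points of the more downhill steps; this step is of the more downhill half. Three classes computed alike, in the order of their median reaction energies, each with that median and with the median of how far the bonds have come at its saddle points: a 1,5-electrocyclisation of a C-vinyl azomethine ylide, 95 steps: -40.9 kcal/mol, 31%; this step's class, 157 steps: -31.9 kcal/mol, 33%; an uncatalysed transfer of two hydrogens from an alcohol to a carbonyl group, 93 steps: +5.8 kcal/mol, 51%. In this step's class the bonds have come within 2 points of the class's median in eight of ten or more of the steps: so much to allow for on a next step of the class; less far the more downhill that next step is.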